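The forecaster could see the drawing and the bonds that change; it could see no energy, no distance and no charge. The drawing is this: `C[SiH:9](C)[C@H:1]1[CH:4]=[CH:3][CH:7]=[C:5]1c1ccccc1>>C[SiH:9](C)[C@@:5]1(c2ccccc2)[CH:1]=[CH:4][CH:3]=[CH:7]1`. What can such a drawing settle? It settles which atoms are joined. The ring holds five carbons, C1, C4, C3, C7 and C5 in turn. In the reactant C1 is the saturated ring carbon and carries the dimethylsilyl group, while its neighbour C5 carries the phenyl group. The step drawn here, read from left to right, is a [1,5]-sigmatropic shift of a silyl group around a cyclopentadiene ring. Si9-C1 breaks and Si9-C5 forms. C1-C4 and C7-C3 rise to double bonds, while C5-C7 and C3-C4 drop to single bonds.

What lies beyond the drawing has to be reasoned out. The forecaster reasoned that a large, electropositive silicon could spread its bonding over two carbons at once. It expected a bridged transition state that would be easy to reach. The forecaster argued that the phenyl group would lose its conjugation with the diene once C5 turned quaternary. That loss should make the product the less stable isomer and add to the barrier. The transition state should then lean toward the product, and the forecaster concluded that it would be late. The silicon was expected to bridge C1 and C5 nearly symmetrically, with both distances beyond a normal single bond. Si9-C1 was expected to be the longer of the two. The forecaster guessed a barrier from these effects, and a length for each bond.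

Each of these claims needs its own number. What has to be known first? The starting point of the bond that goes: the optimised reactant has an Si9-C1 distance of 1.94 Å at the reactant end of the path. And at the saddle point? The calculation arrives at an Si9-C1 distance of 2.21 Å at the transition state. The forecast of 2.35 Å for Si9-C1 is 0.14 Å longer than the calculated value and counts as a hit. What of the incoming bond at that same point? The computed structure has an Si9-C5 distance of 2.23 Å. The forecast of 2.20 Å for Si9-C5 is 0.03 Å shorter than the calculated value and counts as a hit. Its destination is an Si9-C5 distance of 1.97 Å at the product end of the path.

A distance leaves one thing open: how much bond is present at the saddle point? The charges are IAO charges and the bond orders are of Wiberg's kind, in the IAO basis, at B3LYP-D3(BJ)/def2-SVP. The transition state carries a bond order of 0.39 for Si9-C1 at the transition state and a bond order of 0.36 for Si9-C5. How far has each come? Si9-C1 has covered 52% of the way to its product bond order, and Si9-C5 has covered 50% of the way to its product bond order. The two forming and breaking bonds have made 51% of their change in bond order on average. The blind forecast that the transition state would be late does not hold: this is a central transition state.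

Does anything interrupt the passage of the silicon? The path has a single stage. Do the two silicon-carbon bonds keep pace? Along the path Si9-C1 and Si9-C5 change together, and at the transition state, Si9-C1 and Si9-C5 are about equally far along.

The ring must answer as well. For the pair that the product draws double, the saddle point shows a bond order of 1.36 for C1-C4 at the transition state and a bond order of 1.46 for C7-C3. The pair drawn double in the reactant stands at a bond order of 1.30 for C5-C7 and a bond order of 1.43 for C3-C4.

What happens at the two carbons that exchange the silicon? The calculation assigns C1 with a charge of -0.36 e at the reactant end of the path, and then C1 with a charge of -0.24 e at the transition state. On the receiving side it assigns C5 with a charge of -0.01 e at the reactant end of the path, and then C5 with a charge of -0.09 e at the transition state.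

Only the energies remain, and they need a convention. Unless something else is named, an energy here is an electronic energy at ωB97M-V/def2-TZVP on geometries from B3LYP-D3(BJ)/def2-SVP in the gas phase, and a barrier is counted from the reactant at its lowest located minimum. What separates the two ends of the step? The calculation arrives at a reaction energy in electronic energy between the separate, relaxed molecules of the two sides at ωB97M-V/def2-TZVP//B3LYP-D3(BJ)/def2-SVP in the gas phase that comes to 5.2 kcal/mol. And how high is the climb, given that one method alone deserves some caution? On the geometries optimised at B3LYP-D3(BJ)/def2-SVP, the saddle point's and those of the minima on both sides, the barrier in electronic energy above the reactant at its lowest located minimum in the gas phase comes to 17.4 kcal/mol at B3LYP-D3(BJ)/def2-SVP, 17.5 kcal/mol at B3LYP-D3(BJ)/def2-TZVP, 15.1 kcal/mol at M06-2X/6-311+G(d,p), 15.0 kcal/mol at PBE0-D3(BJ)/def2-TZVP and 15.5 kcal/mol at ωB97M-V/def2-TZVP. The blind forecast of 18.0 kcal/mol for the barrier in electronic energy above the reactant at its lowest located minimum at ωB97M-V/def2-TZVP//B3LYP-D3(BJ)/def2-SVP in the gas phase lies 2.5 kcal/mol over the calculated value.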